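On seeing the two structures, the forecaster thought of a ring closing in one pass, and it reasoned from the substituents toward the two new bonds. Let us put the molecules on the board before we follow it: partner A is `[CH2:1]=[CH:8]/[CH:4]=[CH:2]/C`, which bears C1, C2, C4 and C8, and partner B is `CC(=O)/[CH:3]=[CH:6]/Cl`, which bears C3 and C6. Reading the drawing, C1 is the bare methylene end of the four-carbon chain and C2 bears the methyl group. On the other molecule C3 bears the acetyl group and C6 bears the chlorine. C1-C6 forms and C2-C3 forms, and the reacting atoms make a ring of six atoms in the endo arrangement, with the acetyl carbonyl group s-cis to the C3-C6 double bond.

The forecaster reasoned that the acetyl group and the chlorine would both draw electron density out of the alkene, and that the methyl-bearing chain would hand density over to it. It reasoned that the acetyl group should make C6 the electrophilic end, and that C1 should be the more nucleophilic and more open terminus. The forecaster concluded that C1-C6 should be the more advanced and the shorter of the two contacts at the saddle point, while C2-C3 should trail as the longer one. It thought that the chlorine on C6 would keep this difference from being extreme. With both bonds pictured as partly made, the forecaster judged that the transition state should be central. For the climb it expected a middling barrier, since help from the endo arrangement would be offset by a cost of the methyl group meeting the acetyl group.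

Now we turn to the optimised saddle point, which has a single imaginary frequency of 463i cm-1. We begin with the bond at the methylene end, where the geometry shows a C1-C6 distance of 2.05 Å at the transition state. The forecast of 2.15 Å for C1-C6 is 0.10 Å longer than the calculated value and counts as a hit. The other new contact joins the two substituted carbons, and there we find a C2-C3 distance of 2.54 Å. On that second distance, the forecast of 2.40 Å for C2-C3 is 0.14 Å shorter than the calculated value and counts as a hit.

Lengths are one ruler and bond orders another. A word on definitions: the charges are IAO charges and the bond orders are of Wiberg's kind, in the IAO basis, at B3LYP-D3(BJ)/def2-SVP. On that ruler C1-C6 stands at 47% of its change in bond order at the transition state, and C2-C3 stands at 22% of its change in bond order. Averaging over the pair, the two forming bonds have made 35% of their change in bond order on average. Where does that place the saddle point along the path? The blind forecast that the transition state would be central does not hold: this is an early transition state.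

What remains is the height of the climb, and we need a convention for it: barriers are counted from the separated molecules; unless something else is named they are given in electronic energy, in the gas phase, at ωB97M-V/def2-TZVP//B3LYP-D3(BJ)/def2-SVP. The computed profile has a barrier of 16.7 kcal/mol in electronic energy above the separated molecules at ωB97M-V/def2-TZVP//B3LYP-D3(BJ)/def2-SVP in the gas phase. The blind forecast of 17.0 kcal/mol for the barrier in electronic energy above the separated molecules at ωB97M-V/def2-TZVP//B3LYP-D3(BJ)/def2-SVP in the gas phase lies 0.3 kcal/mol over the calculated value and counts as a hit.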